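How high is the barrier for `c1(NCc2c[n:7]c3c(cc(c(n3)N3CCCC3)F)c2O)ccccc1.[Br:4][CH2:2]C=C>>c1(CNc2ccccc2)c(c2cc(F)c(nc2[n+:7](c1)[CH2:2]C=C)N1CCCC1)O.[Br-:4]`, and how long are the two changing bonds at the saddle point?

A blind forecaster thought first of the in-plane lone pair on N7, which would attack C2 from behind and expel bromide. As drawn, the step is a substitution of halide by a pyridine-type nitrogen. Let us read the drawing slowly before going on. N7 is a ring nitrogen of the substrate, and C2 is the carbon of the allyl bromide that bears Br4. The substrate has two fused six-membered rings, with a hydroxy group on the ring of N7 and with a pyrrolidine ring and a fluorine on the other. N7-C2 forms and C2-Br4 breaks, which leaves a cation and a bromide ion.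

Now for the height. The forecaster reasoned that two neutral molecules must separate charge here, and that this would cost energy. It expected the allyl group to stabilise the loosened carbon at the saddle point. The forecaster judged bromide a good leaving group. It thought the hydroxy and pyrrolidine groups would push charge into the ring system and help to carry the positive charge. It expected contacts between the two partners to add to the barrier.

Then the geometry. The forecaster reasoned that much charge would have to separate before bromide left. It expected the carbon-bromine bond to be stretched well beyond its normal length. The forecaster pictured the forming bond as longer than the final bond but well developed.

Let us now turn to the calculation. Energies and coordinates stem from the neural network potential OrbMol v2. Throughout, gas-phase electronic energy is meant, counted from the complex of the two partners, where nothing else is named. For this step the calculation comes to a barrier of 26.5 kcal/mol. The blind forecast of 19.0 kcal/mol for the barrier lay 7.5 kcal/mol too low. The path began from a single starting conformer.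

Next, look at the transition state itself. The three reacting atoms stand with N7-C2-Br4 at 163° at the saddle. To describe the two bonds there, note that GFN2-xTB gave the Wiberg bond orders and the charges. The computed structure has N7-C2 with a bond order of 0.36 at the saddle and C2-Br4 with a bond order of 0.42.

Let us take the lengths one bond at a time. For the new bond, the saddle point shows an N7-C2 distance of 1.98 Å at the saddle point. The guess of 2.08 Å for N7-C2 ended up 0.10 Å too long. The product has N7-C2 at 1.48 Å at the product end. For the bond to bromine, the reactant has C2-Br4 of length 1.97 Å at the reactant end of the path. The saddle point shows C2-Br4 at 2.59 Å at the saddle point. The guess of 2.50 Å for C2-Br4 lay 0.09 Å too short. The potential approximates ωB97M-V with def2-TZVPD.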